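`C[C:8]([CH3:2])=[C:5](C)[C:4](C1OCCO1)=[O:9]`

Take this ketone the way a synthetic chemist does, group by group. The carbonyl carbon C4 holds O9 and, on one side, a five-membered ring with two oxygens, joined through the ring carbon that stands between those oxygens. On its other side C4 is bonded to C5, which carries one methyl group and is double-bonded to C8. C8 carries two methyl groups, and C2 is the carbon of one of them. Written out, the step is `C[C:8]([CH3:2])=[C:5](C)[C:4](C1OCCO1)=[O:9]>>C[C:8](=[CH2:2])/[C:5](C)=[C:4](/C1OCCO1)[OH:9]`.

The step drawn here, read from left to right, is a [1,5] sigmatropic shift of hydrogen from a methyl group, cis to the carbonyl group, to the oxygen of an enone or enal, giving a dienol.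

Reading the two sides against each other, H2 leaves C2 and ends up on O9: the H2-C2 bond breaks and the H2-O9 bond forms. The chain between those two atoms is redrawn. C2-C8 rises to a double bond, C8-C5 drops to a single bond, C5-C4 rises to a double bond and C4-O9 drops to a single bond. The ring and the other two methyl groups keep their bonds as drawn.

The saddle point and the minima on both sides were optimised at B3LYP-D3(BJ)/def2-SVP in gas phase. Every other level here is a single point on those structures. How high is the barrier at each level? How wide is the spread of numbers? And what happens to the reaction energy from level to level?

Unless something else is named, an energy here is an electronic energy at B3LYP-D3(BJ)/def2-SVP in the gas phase and a barrier is counted from the reactant at its lowest located minimum. In the calculation, one set of structures, the saddle point and the minima on both sides as optimised at B3LYP-D3(BJ)/def2-SVP, gives a barrier in electronic energy above the reactant at its lowest located minimum in the gas phase of 26.6 kcal/mol at B3LYP-D3(BJ)/def2-SVP, 30.4 kcal/mol at B3LYP/6-31G(d), 30.4 kcal/mol at B3LYP-D3(BJ)/6-31G(d), 24.9 kcal/mol at PBE0-D3(BJ)/def2-SVP, 25.4 kcal/mol at PBE0-D3(BJ)/def2-TZVP and 29.6 kcal/mol at ωB97M-V/def2-TZVP.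

Now the other end of the step, the dienol set against the ketone we began with. For the step as drawn, the computed figure is a 10.6 kcal/mol reaction energy at B3LYP-D3(BJ)/def2-SVP in the gas phase, in electronic energy, between the reactant and the product, each at its lowest located minimum. Next stands a 14.9 kcal/mol reaction energy at B3LYP/6-31G(d)//B3LYP-D3(BJ)/def2-SVP in the gas phase, in electronic energy, between the reactant and the product, each at its lowest located minimum. Beside it stands a 14.8 kcal/mol reaction energy at B3LYP-D3(BJ)/6-31G(d)//B3LYP-D3(BJ)/def2-SVP in the gas phase, in electronic energy, between the reactant and the product, each at its lowest located minimum. After those two come a 10.0 kcal/mol reaction energy at PBE0-D3(BJ)/def2-SVP//B3LYP-D3(BJ)/def2-SVP in the gas phase, in electronic energy, between the reactant and the product, each at its lowest located minimum and an 8.9 kcal/mol reaction energy at PBE0-D3(BJ)/def2-TZVP//B3LYP-D3(BJ)/def2-SVP in the gas phase, in electronic energy, between the reactant and the product, each at its lowest located minimum. The row closes with a 9.2 kcal/mol reaction energy at ωB97M-V/def2-TZVP//B3LYP-D3(BJ)/def2-SVP in the gas phase, in electronic energy, between the reactant and the product, each at its lowest located minimum.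

Back to the barrier, since that is the number a chemist asks about when planning a reaction. How far does each level stand from the level of the geometry? Take them in the same order, starting with the first pair. In electronic energy in the gas phase, the change from B3LYP-D3(BJ)/def2-SVP to B3LYP/6-31G(d)//B3LYP-D3(BJ)/def2-SVP raises the barrier, counted from the reactant at its lowest located minimum, by 3.8 kcal/mol. For the second member of that pair, in electronic energy in the gas phase, the change from B3LYP-D3(BJ)/def2-SVP to B3LYP-D3(BJ)/6-31G(d)//B3LYP-D3(BJ)/def2-SVP raises the barrier, counted from the reactant at its lowest located minimum, by 3.8 kcal/mol. The next pair comes one basis set after the other. In electronic energy in the gas phase, the change from B3LYP-D3(BJ)/def2-SVP to PBE0-D3(BJ)/def2-SVP//B3LYP-D3(BJ)/def2-SVP lowers the barrier, counted from the reactant at its lowest located minimum, by 1.7 kcal/mol. With the second basis set, in electronic energy in the gas phase, the change from B3LYP-D3(BJ)/def2-SVP to PBE0-D3(BJ)/def2-TZVP//B3LYP-D3(BJ)/def2-SVP lowers the barrier, counted from the reactant at its lowest located minimum, by 1.2 kcal/mol. One level remains. In electronic energy in the gas phase, the change from B3LYP-D3(BJ)/def2-SVP to ωB97M-V/def2-TZVP//B3LYP-D3(BJ)/def2-SVP raises the barrier, counted from the reactant at its lowest located minimum, by 3.0 kcal/mol.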